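`COC(=O)[C:2](C#N)=[N+:1]=[N-:8].C=CC[CH:6]=[CH2:4]`

Two new bonds have to be made in this step, C2-C6 and N8-C4. Two others change their drawn order: C2-N1 drops to a single bond, and C6-C4 drops to a single bond. N1-N8 is drawn as a double bond on both sides of the arrow.

Who are the partners? On one side you have the diazo compound `COC(=O)[C:2](C#N)=[N+:1]=[N-:8]`. C2 carries a cyano group and an ester group and is bound to N1, which bears the formal plus charge; N8, at the end of the chain, bears the formal minus charge. On the other side stands the diene `C=CC[CH:6]=[CH2:4]`. Its two double bonds are separated by one methylene group. Only one of them reacts: C4 is its methylene end, and C6 carries the allyl group. The second double bond appears unchanged in the product.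

Now look at that product, `C=CC[C@@H:6]1[CH2:4][N:8]=[N:1][C@:2]1(C#N)C(=O)OC`. Walk round the ring: C2, C6, C4, N8, N1 and back to C2. That is a five-membered ring, with N1 and N8 joined by a double bond inside it. C2 keeps its cyano and ester groups, and C6 keeps the allyl group.

What do you want to know about the path? Where along it does the transition state lie? How high is it? And do the two new bonds change together, or one after the other?

Let us settle the terms. Unless something else is named, an energy here is an electronic energy at B3LYP-D3(BJ)/def2-SVP in the gas phase, and a barrier is counted from the complex of the two partners. And by bond order is meant the Wiberg bond order in the IAO basis.

Now walk along the path from the reactant end. Look at the two pairs of atoms that carry the new bonds, C2 with C6 and N8 with C4: at 4% of the stretch of the path in which the bonds change the electronic energy at B3LYP-D3(BJ)/def2-SVP in the gas phase is 12.2 kcal/mol above the complex of the two partners, with C2-C6 at 2.71 Å (bond order 0.05), N8-C4 at 2.46 Å (0.07).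

Next, go to the top of the climb. Where is it? The transition state comes at 44% of the stretch of the path in which the bonds change, and judged by how far the bond changes have come, the transition state is early. How many stages do you meet on the way through? The path runs in one stage.

How high is that saddle point? The calculation gives a barrier of 22.8 kcal/mol in electronic energy above the complex of the two partners at B3LYP-D3(BJ)/def2-SVP in the gas phase, and beside it stands a barrier of 26.5 kcal/mol in electronic energy above the complex of the two partners at ωB97M-V/def2-TZVP//B3LYP-D3(BJ)/def2-SVP in the gas phase.

Now take each new bond on its own. Where does each one reach half of its change? C2-C6 reaches half of its change at 57% of the stretch of the path in which the bonds change, and N8-C4 reaches half of its change at 49% of that stretch.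

Then go on toward the product end, and look once again at the same two pairs of atoms, now in the closing ring: at 98% of the stretch of the path in which the bonds change the electronic energy at B3LYP-D3(BJ)/def2-SVP in the gas phase is 8.9 kcal/mol below the complex of the two partners, with C2-C6 at 1.74 Å (bond order 0.87), N8-C4 at 1.52 Å (0.97).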